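In `C=CC[N+:2](=[CH2:1])[O-:3].C[C:5](C(F)(F)F)=[CH2:7]>>C=CC[N:2]1[CH2:1][C@:5](C)(C(F)(F)F)[CH2:7][O:3]1`, an allyl group sits on N2, next to the reacting atoms C1 and O3, while a methyl and a trifluoromethyl group sit on C5. The step drawn here, read from left to right, is a 1,3-dipolar cycloaddition of a nitrone to an alkene.

In the nitrone, N2 carries a positive formal charge and has three neighbours: the methylene carbon of the allyl group, C1 through a double bond, and O3, which carries a negative formal charge. C1 bears two hydrogens and no other substituent. The allyl group ends in a carbon-carbon double bond of its own, which is drawn unchanged in the product. In the alkene, a double bond joins C5 and C7. C5 bears no hydrogen, and C7 is a methylene end with two hydrogens, so both substituents of the alkene stand on one carbon.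

Two bonds form, C1-C5 and O3-C7. The carbon end of the nitrone thus attaches to the substituted alkene carbon, and the oxygen end attaches to the methylene end of the alkene. C1-N2 drops to a single bond, and C5-C7 drops to a single bond. At the saddle point the five reacting atoms form a ring, and the transition state is endo. Endo and exo go by the alkene's methyl group here, and not by its trifluoromethyl group.

The product is a neutral five-membered ring that runs through N2, C1, C5, C7 and O3 and contains the two new bonds. Both formal charges are gone, N2 keeps the allyl group, and C5 is now a stereocentre bearing the methyl group, the trifluoromethyl group, C1 and C7.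

On geometries from B3LYP-D3(BJ)/def2-SVP throughout: electronic energies in the gas phase, with barriers from the separated molecules. 16.1 kcal/mol at B3LYP/def2-SVP, 7.0 kcal/mol at B3LYP-D3(BJ)/def2-SVP: this step's barrier moves by -9.1 kcal/mol between the two. Eight of ten of the 299 steps of its class computed alike show a move between -10.1 kcal/mol and -7.3 kcal/mol, with a median of -8.6 kcal/mol: this step lies inside that span. For a next step of this class computed alike: add the class's median to the barrier at B3LYP/def2-SVP and allow for 1.5 kcal/mol: in eight of ten or more of these steps the sum lay that near the barrier at B3LYP-D3(BJ)/def2-SVP. On this step itself 16.1 kcal/mol with the median added gives 7.5 kcal/mol, 0.5 kcal/mol from the 7.0 kcal/mol at B3LYP-D3(BJ)/def2-SVP: within that allowance; taken as it is, the barrier at B3LYP/def2-SVP misses that at B3LYP-D3(BJ)/def2-SVP by 9.1 kcal/mol; this step is one of the 299 steps counted.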